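`C[C:8]1=[C:2](C=O)[C@H:6]2CC[C@@H:4]1[C:3]2=[O:7]>>C[C:8]1=[CH:4]CC[CH:6]=[C:2]1C=O.[C-:3]#[O+:7]`

`C[C:8]1=[C:2](c2cccc(F)c2)[C@@H:6]2CC[C@H:4]1[C:3]2=[O:7]>>C[C:8]1=[CH:4]CC[CH:6]=[C:2]1c1cccc(F)c1.[C-:3]#[O+:7]`

As drawn, from left to right, either reaction is a cheletropic loss of carbon monoxide from a cyclic ketone to a diene.

Common to the formyl member and the 3-fluorophenyl member is the bicyclic skeleton of the reactant. A six-membered carbon ring contains C2, C8, C4, C6 and two methylene carbons, with a double bond between C2 and C8. The ring atoms C4 and C6 are the bridgeheads, and the ketone carbon C3, double-bonded to O7, spans them as a one-atom bridge. A methyl group stands on C8 in both reactants.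

Each reaction breaks two bonds, C6-C3 and C4-C3, and C3 departs with O7 as carbon monoxide. In the six-membered ring, C2-C8 drops to a single bond. C6-C2 rises to a double bond, and C8-C4 rises to a double bond. In the departing carbon monoxide, C3-O7 rises to a triple bond.

The one group that differs stands on C2: a formyl group in the formyl member, and a 3-fluorophenyl group, attached through a ring carbon, in the 3-fluorophenyl member. C2 has no bond to C3. It is directly bonded to C6, one of the two atoms that lose a bond to C3.

Each reaction gives two products: carbon monoxide and a six-membered ring with two double bonds, carrying the methyl group on C8 and the formyl or 3-fluorophenyl group on C2.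

The numbers compared are barriers at B3LYP-D3(BJ)/def2-SVP in the gas phase; two barriers that lie 1.0 kcal/mol or less apart count as too close to call; the two barriers have the same kind of zero: the reactant at its lowest located minimum; one set of geometries, from B3LYP-D3(BJ)/def2-SVP, serves both kinds of energy, and the harmonic frequencies come from there too; 298.15 K and 1 atm, ideal gas, are the conditions of the free energies.

In electronic energy the calculation gives 34.3 kcal/mol for the formyl member and 36.5 kcal/mol for the 3-fluorophenyl member; the formyl member's is the lower by 2.2 kcal/mol.

The formyl member comes to a barrier of 31.3 kcal/mol in free energy, the 3-fluorophenyl member to one of 33.0 kcal/mol; the formyl member's is the lower by 1.7 kcal/mol.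

The barriers move by -3.0 kcal/mol for the formyl member and by -3.5 kcal/mol for the 3-fluorophenyl member between electronic energy and free energy; the 3-fluorophenyl member's barrier less the formyl member's makes a gap of +2.2 kcal/mol before the change and of +1.7 kcal/mol after, a move of 0.5 kcal/mol.

Across 320 counted pairs of 264 reactions in this class, a gap moves by 0.3 kcal/mol in the median where a barrier moves by 3.0 kcal/mol (sizes alone), and by 0.8 kcal/mol or less in eight pairs of ten; the order that is called in electronic energy, in 131 pairs, stands in free energy in 111, is turned round in none and is too close to call in 20; this pair is among those counted.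

Where a further pair of the class comes in, the gap in free energy is estimated as the gap in electronic energy, plus or minus 0.8 kcal/mol in eight cases of ten; against a gap's 0.3 kcal/mol, a barrier's own median move is 3.0 kcal/mol: twice as much or more; none of these numbers says how accurate the harmonic treatment is.

For this pair the gap's move is 0.5 kcal/mol: within the 0.8 kcal/mol that covers eight cases of ten; the order of the two holds, with the formyl member the lower in electronic energy as in free energy.

How often such an estimate holds was counted on some computed cases of the class; for further cases it may hold less often.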